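Start with the bonds in `C/[CH:7]=[CH:1]/[CH+]/[CH:2]=[CH:6]/C>>C[C@H:7]1[CH+:1]C=[CH:2][C@@H:6]1C`: which have to be made, and which have to be broken? One bond forms, C7-C6, between the two chain carbons that carry the methyl groups. No drawn bond breaks. C7-C1 drops to a single bond, C2-C6 drops to a single bond, and the bond between C2 and the middle carbon of the chain rises to a double bond. The formal positive charge is drawn on the middle carbon of the open chain, and in the product it is drawn on C1. The product is a five-membered ring with two methyl groups on neighbouring carbons. As drawn, from left to right, this step is a 4 pi electrocyclic ring closure of a pentadienyl cation.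

So what is open? How high is the climb to the saddle point, and what do you quote when somebody asks you for the barrier? Is it one number, or several? And where does the step end, measured from its start?

Before any energy, fix the ground rules: the level is ωB97M-V/def2-TZVP//B3LYP-D3(BJ)/def2-SVP in the gas phase and the energies are given in electronic energy, unless something else is named; a barrier is counted from the reactant at its lowest located minimum. On that footing, the step has a 14.5 kcal/mol barrier in electronic energy above the reactant at its lowest located minimum at ωB97M-V/def2-TZVP//B3LYP-D3(BJ)/def2-SVP in the gas phase.

Now walk through the kinds of energy, one at a time. What happens when you include the vibrations at their zero point? You read a 14.4 kcal/mol barrier in electronic energy with zero-point energy above the reactant at its lowest located minimum at ωB97M-V/def2-TZVP//B3LYP-D3(BJ)/def2-SVP in the gas phase. And enthalpy? The step then shows a 13.6 kcal/mol barrier in enthalpy above the reactant at its lowest located minimum at ωB97M-V/def2-TZVP//B3LYP-D3(BJ)/def2-SVP in the gas phase.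

The free energy of activation is the difference in Gibbs free energy between the transition state and the reactant at a given temperature and standard state. For this step the calculation finds a 15.5 kcal/mol barrier in free energy (harmonic, 1 atm) above the reactant at its lowest located minimum at ωB97M-V/def2-TZVP//B3LYP-D3(BJ)/def2-SVP in the gas phase. What about the low modes? Treat them after Grimme and you have a 15.3 kcal/mol barrier in free energy (low modes after Grimme, 1 atm) above the reactant at its lowest located minimum at ωB97M-V/def2-TZVP//B3LYP-D3(BJ)/def2-SVP in the gas phase. And the standard state? Change it and you read a 15.5 kcal/mol barrier in free energy (harmonic, 1 M) above the reactant at its lowest located minimum at ωB97M-V/def2-TZVP//B3LYP-D3(BJ)/def2-SVP in the gas phase. With the Grimme treatment in place as well, the step has a 15.3 kcal/mol barrier in free energy (low modes after Grimme, 1 M) above the reactant at its lowest located minimum at ωB97M-V/def2-TZVP//B3LYP-D3(BJ)/def2-SVP in the gas phase. You can make the same move on the geometry's own level, and going from electronic energy to free energy (harmonic, 1 atm) at B3LYP-D3(BJ)/def2-SVP in the gas phase moves the barrier, counted from the reactant at its lowest located minimum, by 1.0 kcal/mol, which counts as about the same.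

Now hold the geometries fixed and change the method alone. What does each one give? On the geometries optimised at B3LYP-D3(BJ)/def2-SVP, the saddle point's and those of the minima on both sides, the barrier in electronic energy above the reactant at its lowest located minimum in the gas phase comes to 18.3 kcal/mol at B3LYP-D3(BJ)/def2-SVP, 20.8 kcal/mol at B3LYP/6-31G(d), 19.1 kcal/mol at B3LYP-D3(BJ)/def2-TZVP, 15.4 kcal/mol at PBE0-D3(BJ)/def2-TZVP and 14.5 kcal/mol at ωB97M-V/def2-TZVP. Read three of them against the level of the geometries, one at a time. Take the first: set against B3LYP-D3(BJ)/def2-SVP, B3LYP/6-31G(d)//B3LYP-D3(BJ)/def2-SVP raises the barrier, counted from the reactant at its lowest located minimum, by 2.5 kcal/mol, both in electronic energy in the gas phase. For the second, set against B3LYP-D3(BJ)/def2-SVP, B3LYP-D3(BJ)/def2-TZVP//B3LYP-D3(BJ)/def2-SVP moves the barrier, counted from the reactant at its lowest located minimum, by 0.8 kcal/mol, which counts as about the same, both in electronic energy in the gas phase. And for the third, set against B3LYP-D3(BJ)/def2-SVP, PBE0-D3(BJ)/def2-TZVP//B3LYP-D3(BJ)/def2-SVP lowers the barrier, counted from the reactant at its lowest located minimum, by 2.9 kcal/mol, both in electronic energy in the gas phase.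

Where does the step lead? The step shows a reaction energy of -10.6 kcal/mol in electronic energy between the minima at the two ends of the path at ωB97M-V/def2-TZVP//B3LYP-D3(BJ)/def2-SVP in the gas phase. It also shows a reaction energy of -4.7 kcal/mol in electronic energy between the minima at the two ends of the path at B3LYP-D3(BJ)/def2-SVP in the gas phase.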